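`CS[C:8](=[S:7])[O:5][C@H:1](C#N)[CH3:3]`

H3-S7, H3-C3 and C1-O5 are the bonds to be made and broken in `CS[C:8](=[S:7])[O:5][C@H:1](C#N)[CH3:3]>>CS[C:8]([SH:7])=[O:5].N#C[CH:1]=[CH2:3]`.

The step drawn here, read from left to right, is a Chugaev elimination.

What is the starting molecule? The reactant `CS[C:8](=[S:7])[O:5][C@@H:1]([CH3:3])C#N` is a dithiocarbonate ester. Its carbon C8 carries three neighbours: the thione sulfur S7 through a double bond, the oxygen O5 through a single bond, and the sulfur of a methylthio group through a single bond. O5 links C8 to C1, a stereocentre. C1 bears one hydrogen, a cyano group and the methyl carbon C3. H3 is one of the three hydrogens on C3.

What comes out at the other end? Two molecules stand there. One is `CS[C:8](=[O:5])[SH:7]`, in which C8 still carries the methylthio group, O5 is joined to C8 alone through a double bond, and S7 is joined to C8 through a single bond and carries the former H3. The other is `[CH2:3]=[CH:1]C#N`, acrylonitrile, in which C1 and C3 are joined through a double bond. C1 there has its cyano group and its hydrogen, and C3 is a methylene end. The stereocentre of the reactant is gone.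

Which bonds change on the way? One new bond appears: H3-S7 forms. Two bonds go: H3-C3 breaks, and C1-O5 breaks. Three further bonds change their order in the same step: C3-C1 rises to a double bond, O5-C8 rises to a double bond, and C8-S7 drops to a single bond.

What do the reacting atoms bear? C1 bears the cyano group and C8 bears the methylthio group. C3 bears two hydrogens besides H3 and no other group. O5 and S7 bear no group of their own in the reactant. The cyano group and the methylthio group appear unchanged in the products.

What shape do the reacting atoms take at the saddle point? There they form a ring of six atoms: H3, S7, C8, O5, C1 and C3. The cyano group and the methylthio group stand outside this ring.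

Counted from the minimum at the reactant end of the path, the energies are electronic, at B3LYP-D3(BJ)/def2-SVP in the gas phase; how far a bond has come is measured by the share made of its change in Wiberg bond order from end to end of the path. The step has a barrier of 32.6 kcal/mol and a reaction energy of 0.0 kcal/mol. The saddle point in numbers: H3-S7 1.85 Å (bond order 0.28), H3-C3 1.21 Å (bond order 0.64) and C1-O5 2.04 Å (bond order 0.33).

There the three forming and breaking bonds have come 42% of their way on the mean; in its class, 42 steps computed alike, the median is 45% and eight of ten lie between 40% and 50%: this step lies inside that span. Up to a reaction energy of +2.6 kcal/mol, their median, these steps make up the half with the lower reaction energies, with saddle points at a median of 41%; the other half at 48%: in this class the bonds have come less far at the saddle points of the steps with the lower reaction energies; this step is of the half with the lower reaction energies. Beside two other classes computed alike, from the most downhill on, each with its median reaction energy and the median of how far the bonds have come at its saddle points: 57 steps of the kind a 1,3-dipolar cycloaddition of an azomethine imine to an alkyne: -58.7 kcal/mol, 24%; 120 steps of the kind a propargyl Claisen-type [3,3]-sigmatropic rearrangement to an allene: -24.9 kcal/mol, 38%; this step's own class, 42 steps: +2.6 kcal/mol, 45%. This step's barrier is better taken from ωB97M-V/def2-TZVP, which on the same geometries gives 40.6 kcal/mol.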